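`C[C:9]1=[C:3](C=O)[C@@H:2]2[O:11][C:10](=O)[C@@:5]1(F)[CH:4]=[CH:7]2`

C5 carries a fluorine atom and is bonded to C4, to C9 and to C10, the carbonyl carbon of a lactone. C9 carries a methyl group, and its neighbour C3 carries a formyl group. C2 carries one hydrogen and is bonded to the ring oxygen O11. The reactant is bicyclic, with a six-membered carbon ring spanned by a lactone bridge. O11 and C10 make up that bridge, which runs from C2 to C5. C9-C3 and C4-C7 are drawn as double bonds.

The reaction as drawn is `C[C:9]1=[C:3](C=O)[C@@H:2]2[O:11][C:10](=O)[C@@:5]1(F)[CH:4]=[CH:7]2>>O=[C:10]=[O:11].C[c:9]1[c:5](F)[cH:4][cH:7][cH:2][c:3]1C=O`. As drawn, from left to right, this step is a retro-Diels-Alder loss of carbon dioxide from the bicyclic adduct of a 2-pyrone and an alkyne. C5-C10 and C2-O11 are the two bonds that break, and O11 and C10 leave as carbon dioxide.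

What should these structures do? The forecaster expected the bonds to change in one stage, with no intermediate along the way. The forecaster reasoned that the new aromatic ring and the loss of carbon dioxide should make the step strongly exothermic, and that the transition state should therefore come early. It expected C5-C10 to break ahead of C2-O11. The forecaster reasoned that the bond at the fluorine-bearing quaternary carbon C5 should be weak, and, mistakenly, that the ester should strengthen the carbon-oxygen bond at C2; ester resonance strengthens the acyl bond C10-O11 instead. The forecaster thought that the new aromatic ring and the fluorine on C5 should both lower the barrier, and that the ester should hold the carbon dioxide partly preformed.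

In the calculation, energies are given in electronic energy at B3LYP-D3(BJ)/def2-SVP in the gas phase, unless something else is named, and a barrier is counted from the minimum at the reactant end of the path. Charges are IAO charges and bond orders are Wiberg bond orders in the IAO basis.

The bonds to watch on the climb are C5-C10 and C2-O11. At 25% of the stretch of the path in which the bonds change the electronic energy at B3LYP-D3(BJ)/def2-SVP in the gas phase is 11.8 kcal/mol above the minimum at the reactant end of the path, with C5-C10 at 1.72 Å (bond order 0.68), C2-O11 at 1.80 Å (0.59).

Where does the transition state lie? The transition state comes at 34% of the stretch of the path in which the bonds change. The blind forecast that the transition state would be early holds: the two breaking bonds have made 39% of their change in bond order at the transition state, on average: by that measure (under 40% early, over 60% late) it is early; where it lies on the way, in per cent of the stretch, is another measure.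

How high is that saddle point? The calculation gives a 17.6 kcal/mol barrier in electronic energy above the minimum at the reactant end of the path at ωB97M-V/def2-TZVP//B3LYP-D3(BJ)/def2-SVP in the gas phase. The path's own figure is a 13.1 kcal/mol barrier in electronic energy above the minimum at the reactant end of the path at B3LYP-D3(BJ)/def2-SVP in the gas phase. The blind forecast of 26.0 kcal/mol for the barrier in electronic energy above the minimum at the reactant end of the path at B3LYP-D3(BJ)/def2-SVP in the gas phase lies 12.9 kcal/mol over the calculated value.

Do the two bonds change together or one after the other? The blind forecast that C5-C10 would change before C2-O11 along the path has the numbers leaning against it: they put C2-O11 ahead, though not by enough on every measure for a firm call.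

And what shape has the path as a whole? The forecast that the path would run in one stage holds: along the path the bonds change in one stage.

Now C5-C10 and C2-O11 once more, beyond the transition state. At 49% of the stretch of the path in which the bonds change the electronic energy at B3LYP-D3(BJ)/def2-SVP in the gas phase is 9.5 kcal/mol above the minimum at the reactant end of the path, with C5-C10 at 1.92 Å (bond order 0.41), C2-O11 at 2.00 Å (0.28). The point at 49% of that stretch is not the path's end: its energy stands 63.2 kcal/mol above the minimum at the product end of the path. The step has a reaction energy in electronic energy between the minima at the two ends of the path at B3LYP-D3(BJ)/def2-SVP in the gas phase that comes to -53.7 kcal/mol.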